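The forecaster pictured `Clc1ccc([CH:3]=[N+:2]=[N-:5])cc1.C[C:8]#[C:4]c1ccco1>>C[C:8]1=[C:4](c2ccco2)[N:5]=[N:2][C@@H:3]1c1ccc(Cl)cc1` as the addition of the diazo carbon C3 and the terminal nitrogen N5 across the alkyne. As drawn, from left to right, this step is a 1,3-dipolar cycloaddition of a diazo compound to an alkyne. Partner A is `[N-:5]=[N+:2]=[CH:3]c1ccc(Cl)cc1`, which bears N2, C3 and N5, and partner B is `C[C:8]#[C:4]c1ccco1`, which bears C4 and C8. In partner A, C3 carries a hydrogen and the chlorophenyl group, and N2 stands between C3 and N5. In partner B, the triple bond joins C8, which bears the methyl group, to C4, which bears the furyl ring. Bonds C3-C8 and N5-C4 form, and the five-membered ring of the product holds C3, N2, N5, C4 and C8. As drawn in the product, C8-C4 and N5-N2 are double bonds and C3-N2 is a single bond.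

The forecaster reasoned that the chlorophenyl group would spread the negative charge of the dipole and make it less reactive. It reasoned that the furyl ring and the methyl group would make the alkyne electron-rich. Two electron-rich partners should have a poorer orbital-energy match than a push-pull pair, and that should raise the barrier further. The forecaster expected the two new bonds to form unequally. The occupied pi orbital of the alkyne should be concentrated on C8, with the furyl donor on the other carbon, and the nucleophilic C3 should reach toward it. C3-C8 was expected to be the shorter forming bond, and N5-C4 was expected to trail because the terminal nitrogen should be the less nucleophilic end. The forecaster concluded that the transition state would sit at a central position along the path.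

The calculation locates a saddle point with a single imaginary frequency of 427i cm-1. The path runs in one stage. Of the stretching of the two forming bonds in the imaginary mode, C3-C8 makes up 63%. How far apart do the reacting ends stand at this saddle point? On the carbon side, the optimised structure has C3-C8 measuring 2.24 Å at the transition state. The forecast of 2.25 Å for C3-C8 turned out 0.01 Å too long, which counts as a hit. On the nitrogen side, the same structure has N5-C4 measuring 2.31 Å. The forecast of 2.50 Å for N5-C4 turned out 0.19 Å too long. In the finished ring, the calculation has C3-C8 measuring 1.50 Å at the product end of the path and N5-C4 measuring 1.44 Å.

The next question concerns the bonding at the saddle point. The charges are IAO charges and the bond orders are of Wiberg's kind, in the IAO basis, at B3LYP-D3(BJ)/def2-SVP. The two forming bonds show a C3-C8 bond order of 0.30 at the transition state and an N5-C4 bond order of 0.25. Inside the partners, the computed structure has a C3-N2 bond order of 1.25, a C8-C4 bond order of 2.39 and an N5-N2 bond order of 2.30. The same structure has a synchronicity of 0.87 at the transition state. C3-C8 has covered 30% of the way to its product bond order at the transition state, and N5-C4 has covered 23% of the way to its product bond order. The two forming bonds have made 27% of their change in bond order on average. The blind forecast that the transition state would be central does not hold: this is an early transition state.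

Charge also passes between the two molecules at this point of the path: partner A has given up 0.10 e of charge at the transition state, and partner B has taken up 0.10 e of charge at the transition state. What do the frontier orbitals of the partners look like? Partner A has the HOMO of partner A at -5.7 eV at B3LYP-D3(BJ)/def2-SVP and the LUMO of partner A at -1.8 eV at B3LYP-D3(BJ)/def2-SVP. Partner B has the HOMO of partner B at -5.9 eV at B3LYP-D3(BJ)/def2-SVP and the LUMO of partner B at -0.6 eV at B3LYP-D3(BJ)/def2-SVP. The gap from the HOMO of partner A to the LUMO of partner B at B3LYP-D3(BJ)/def2-SVP, 5.1 eV, is larger than the gap from the HOMO of partner B to the LUMO of partner A at B3LYP-D3(BJ)/def2-SVP, 4.0 eV.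

The energies remain to be set out, under one convention: the setting, unless another is named: electronic energy, ωB97M-V/def2-TZVP//B3LYP-D3(BJ)/def2-SVP, the gas phase, with a barrier measured from the separated molecules. Closing the ring comes with a reaction energy of -54.5 kcal/mol in electronic energy between the separate, relaxed molecules of the two sides at ωB97M-V/def2-TZVP//B3LYP-D3(BJ)/def2-SVP in the gas phase. Two continuum media give a first view of the climb. The barrier, counted from the separated molecules, rises by 1.1 kcal/mol on the way from the gas phase into the SMD (solvation model based on density) continuum model of acetonitrile, at B3LYP-D3(BJ)/def2-SVP, in electronic energy. The barrier, counted from the separated molecules, rises by 1.2 kcal/mol on the way from the gas phase into the SMD (solvation model based on density) continuum model of toluene, at B3LYP-D3(BJ)/def2-SVP, in electronic energy. The height of the climb itself can now be compared across the methods. Keeping the structures of the saddle point and of the minima on both sides as B3LYP-D3(BJ)/def2-SVP gave them, the barrier in electronic energy above the separated molecules in the gas phase is 14.2 kcal/mol at B3LYP-D3(BJ)/def2-SVP, 21.1 kcal/mol at B3LYP/6-31G(d), 16.1 kcal/mol at M06-2X/6-31G(d), 17.8 kcal/mol at ωB97X-D/6-311+G(d,p) and 17.4 kcal/mol at ωB97M-V/def2-TZVP. The blind forecast of 17.0 kcal/mol for the barrier in electronic energy above the separated molecules at ωB97M-V/def2-TZVP//B3LYP-D3(BJ)/def2-SVP in the gas phase turned out 0.4 kcal/mol too low, which counts as a hit.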